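Student: What happens, bond by bond, in `C[c:6]1nc[cH:8][n:5][n:4]1.C[C:3]#[C:7]Br>>C[c:6]1nc[cH:8][c:7](Br)[c:3]1C.[N:5]#[N:4]`?

Tutor: Two bonds have to form, C6-C3 and C8-C7, and two have to break, C6-N4 and N5-C8. Let us read the drawing slowly. The left partner is a six-membered ring holding three nitrogen atoms and three carbon atoms. C6 carries a methyl group and is bonded to N4. N4 is bonded to N5, and N5 is bonded to C8, which carries a hydrogen. The right partner is an alkyne: C3 carries a methyl group, C7 carries a bromine atom, and C3-C7 is drawn as a triple bond. Two molecules stand on the right of the arrow. The first is a six-membered ring holding one nitrogen atom and five carbon atoms. In it C3 is bonded to C6 and C7 is bonded to C8, with the bromine atom on C7 and a methyl group on each of C3 and C6. The second is dinitrogen, made of N4 and N5.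

As drawn, from left to right, this step is a Diels-Alder reaction of a triazine or pyridazine with an alkyne in which dinitrogen leaves in the same kinetic step. From the saddle point the path followed at this level leads down to the aromatic ring and dinitrogen and passes the bicyclic adduct's geometry without stopping at a minimum.

Now we can walk along the path from the reactant end, and the numbers need two conventions. What follows is electronic energy at B3LYP-D3(BJ)/def2-SVP in the gas phase wherever nothing else is named, with each barrier counted from the complex of the two partners. The bond orders are of Wiberg's kind, in the IAO basis.

Keep your eye on two pairs of atoms, C6 with C3 and C8 with C7, and on the two ring bonds C6-N4 and N5-C8. Once 2% of the stretch of the path in which the bonds change lies behind, the electronic energy at B3LYP-D3(BJ)/def2-SVP in the gas phase has come to 22.5 kcal/mol above the complex of the two partners; C6-C3 measures 2.61 Å (bond order 0.08), C8-C7 measures 2.45 Å (0.10), C6-N4 measures 1.35 Å (1.37), N5-C8 measures 1.34 Å (1.42).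

Where does the transition state lie? The transition state lies at 14% of the stretch of the path in which the bonds change. How high does that saddle point stand? Its height in the calculation is a barrier in electronic energy above the complex of the two partners at B3LYP-D3(BJ)/def2-SVP in the gas phase that comes to 29.3 kcal/mol, and beside it stands a barrier in electronic energy above the complex of the two partners at ωB97M-V/def2-TZVP//B3LYP-D3(BJ)/def2-SVP in the gas phase that comes to 31.7 kcal/mol. How far have the four bonds come at that point? At the transition state the four forming and breaking bonds stand, on average, at 19% of their change in bond order; under 40% counts as early and over 60% as late, so it is early; the per cent of the stretch measures something else, the place on the way. And how do C6-C3, N5-C8 and C6-N4 compare there? At the transition state, C6-C3 and N5-C8 are about equally far along, and N5-C8 and C6-N4 are about equally far along at the transition state.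

Do the four bonds change together or one after the other? Along the path C6-C3 changes before C6-N4, and along the path N5-C8 lags behind C8-C7. Along the path N5-C8 and C6-N4 change together. The path runs in two stages through a single transition state, with no minimum between them.

At what place on the stretch are the two new bonds half changed? C6-C3 is half changed at 30% of the stretch of the path in which the bonds change, and C8-C7 is half changed at 23% of that stretch. And the two ring bonds that break? N5-C8 is half changed at 71% of that stretch, and C6-N4 is half changed at 72% of that stretch.

Now turn to C6 with N4 and to N5 with C8 once more. Once 74% of the stretch of the path in which the bonds change lies behind, the electronic energy at B3LYP-D3(BJ)/def2-SVP in the gas phase has come to 26.9 kcal/mol below the complex of the two partners; C6-C3 measures 1.50 Å (bond order 1.04), C8-C7 measures 1.47 Å (1.09), C6-N4 measures 1.73 Å (0.65), N5-C8 measures 1.72 Å (0.67).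

The point at 74% of that stretch is not the path's end: its energy stands 69.1 kcal/mol above the minimum at the product end of the path. The calculation gives a reaction energy in electronic energy between the minima at the two ends of the path at B3LYP-D3(BJ)/def2-SVP in the gas phase that comes to -96.0 kcal/mol.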